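A forecast of this step starts from the drawing alone: the atoms, their connections and the bonds that change. It has no number of any kind to go on. The step as drawn is `F[C:5](F)(F)[S@+:2]([CH2-:3])[CH2:7][CH3:8]>>F[C:5](F)(F)[S:2][CH3:3].[CH2:7]=[CH2:8]`. The step drawn here, read from left to right, is an alpha',beta elimination of a free sulfonium ylide over five centres, the ylide carbon taking the beta hydrogen, giving an alkene and a sulfide.

On the left, S2 carries three carbons: C3, drawn as a carbanion, C5 of the trifluoromethyl group, and C7 of the ethyl group, whose other carbon, C8, holds H8. On the right stand a neutral sulfide, in which C3 has become a methyl group on S2 beside the trifluoromethyl group, and ethylene, made of C7 and C8. To connect the two sides, H8-C3 forms, H8-C8 breaks and C7-S2 breaks, while C8-C7 rises to a double bond.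

The forecaster reasoned that C3 would act as an internal base and take H8 from C8 as C7-S2 broke. It pictured S2, C3, H8, C8 and C7 in a five-membered cyclic transition state that would be comfortable to reach. The forecaster thought the trifluoromethyl group would stabilise the ylide carbon and make it a weaker base, which should raise the barrier somewhat. It argued that the same group should also weaken C7-S2. The forecaster expected a strongly downhill collapse to two neutral molecules. It guessed a barrier for a stabilised ylide shifting its proton in concert with the bond cleavage. It also expected a definite distance from H8 to each of C3 and C8. It concluded that the transition state should be central.

The calculation now takes over, and its convention comes with it. Unless something else is named, an energy here is a free energy (low modes after Grimme, 1 atm) at ωB97M-V/def2-TZVP on geometries from B3LYP-D3(BJ)/def2-SVP in the gas phase, and a barrier is counted from the reactant at its lowest located minimum. For the step as a whole, the calculation arrives at a reaction energy of -40.3 kcal/mol in free energy (low modes after Grimme, 1 atm) between the separate, relaxed molecules of the two sides at ωB97M-V/def2-TZVP//B3LYP-D3(BJ)/def2-SVP in the gas phase. The saddle point between the two sides has a single imaginary frequency of 535i cm-1. Next comes the height of that saddle point. On the geometries optimised at B3LYP-D3(BJ)/def2-SVP, the saddle point's and those of the minima on both sides, the barrier in free energy (low modes after Grimme, 1 atm) above the reactant at its lowest located minimum in the gas phase comes to 11.7 kcal/mol at B3LYP-D3(BJ)/def2-SVP, 16.6 kcal/mol at B3LYP-D3(BJ)/def2-TZVP, 15.4 kcal/mol at ωB97X-D/def2-SVP, 20.4 kcal/mol at ωB97X-D/def2-TZVP and 20.3 kcal/mol at ωB97M-V/def2-TZVP. The blind forecast of 24.0 kcal/mol for the barrier in free energy (low modes after Grimme, 1 atm) above the reactant at its lowest located minimum at ωB97M-V/def2-TZVP//B3LYP-D3(BJ)/def2-SVP in the gas phase came out 3.7 kcal/mol too high.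

The geometry comes next, beginning with the bond that H8 leaves. In the reactant, C8 holds H8, with H8-C8 measuring 1.10 Å at the reactant end of the path. The optimised saddle point has H8-C8 measuring 1.22 Å at the transition state. The forecast of 1.33 Å for H8-C8 came out 0.11 Å too long.

On the receiving side stands C3. The finished methyl group of the sulfide has H8-C3 measuring 1.10 Å at the product end of the path, and the saddle point has H8-C3 measuring 1.69 Å at the transition state. The forecast of 1.45 Å for H8-C3 came out 0.24 Å too short. At sulfur, the departing carbon shows C7-S2 measuring 1.85 Å at the reactant end of the path and then C7-S2 measuring 2.35 Å at the transition state.

Electronic structure can speak to the same saddle point. By bond order is meant the Wiberg bond order in the IAO basis, by charge the IAO charge, at B3LYP-D3(BJ)/def2-SVP. The optimised structure has H8-C3 with a bond order of 0.27 at the transition state, H8-C8 with a bond order of 0.68 and C7-S2 with a bond order of 0.41. The same structure also holds C8-C7 with a bond order of 1.28, C3-S2 with a bond order of 1.23 and S2-C5 with a bond order of 0.90. In the reactant, the calculation assigns C3 with a charge of -0.77 e at the reactant end of the path and S2 with a charge of 0.70 e. At the saddle point, those two atoms have C3 with a charge of -0.63 e at the transition state and S2 with a charge of 0.44 e.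

Turning to the motion across the saddle point, H8-C3 makes up 72% of the stretching of the three forming and breaking bonds in the imaginary mode, and H8-C8 makes up 22% of the stretching of the three forming and breaking bonds in the imaginary mode. C7-S2 makes up 6% of the stretching of the three forming and breaking bonds in the imaginary mode. The path has a single stage.

How far has each bond come at the saddle point? H8-C3 has made 28% of its change in bond order at the transition state, and H8-C8 has made 29% of its change in bond order. For the bond to sulfur, C7-S2 has made 54% of its change in bond order. The three forming and breaking bonds have made 37% of their change in bond order on average. The blind forecast that the transition state would be central does not hold: this is an early transition state.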